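Student: When somebody quotes the barrier of this cycloaddition, which number do they mean?

Tutor: Let us look at the structures before any number. The dipole `C[C:2]#[N+:6][CH2-:9]` has a methyl group on C2, the nitrogen N6 in the middle and a bare methylene end at C9. The alkene partner `CC/[CH:8]=[CH:4]/C=O` has an ethyl group on C8 and the aldehyde group on C4. C2-C8 forms and C9-C4 forms, and the product `CC[C@H]1C(C)=NC[C@@H]1C=O` holds a five-membered ring.

The forecaster reasoned that the aldehyde group next to the alkene would bring the frontier orbitals of the two partners close in energy, so that the barrier should be low. It expected the ethyl group on C8 to add a little to the cost. The forecaster thought that the dipole was a high-energy species, and that trading its pi system and the alkene pi bond for two carbon-carbon single bonds should release a great deal of energy.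

Now the convention: the level is ωB97M-V/def2-TZVP//B3LYP-D3(BJ)/def2-SVP in the gas phase and the energies are given in electronic energy, unless something else is named; a barrier is counted from the separated molecules. For the saddle point with the aldehyde group s-trans to the reacting double bond, the calculation finds a barrier of 1.5 kcal/mol in electronic energy above the separated molecules at ωB97M-V/def2-TZVP//B3LYP-D3(BJ)/def2-SVP in the gas phase. On this quantity, the blind forecast of 7.0 kcal/mol for the barrier in electronic energy above the separated molecules at ωB97M-V/def2-TZVP//B3LYP-D3(BJ)/def2-SVP in the gas phase was 5.5 kcal/mol too high. The product side gives a reaction energy in electronic energy between the separate, relaxed molecules of the two sides at ωB97M-V/def2-TZVP//B3LYP-D3(BJ)/def2-SVP in the gas phase that comes to -74.5 kcal/mol. The blind forecast of -58.0 kcal/mol for the reaction energy in electronic energy between the separate, relaxed molecules of the two sides at ωB97M-V/def2-TZVP//B3LYP-D3(BJ)/def2-SVP in the gas phase was 16.5 kcal/mol too high.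

That was the bare electronic energy. With the vibrational ground level included, the same saddle point has a barrier of 2.5 kcal/mol in electronic energy with zero-point energy above the separated molecules at ωB97M-V/def2-TZVP//B3LYP-D3(BJ)/def2-SVP in the gas phase. The thermal step comes next: going from electronic energy to enthalpy at B3LYP-D3(BJ)/def2-SVP in the gas phase moves the barrier, counted from the separated molecules, by 0.7 kcal/mol, which counts as about the same. The free energy of activation is the difference in free energy between the transition state and the chosen starting point, and it is the quantity that enters a rate expression. Here going from electronic energy to free energy (harmonic, 1 atm) at B3LYP-D3(BJ)/def2-SVP in the gas phase raises the barrier, counted from the separated molecules, by 12.6 kcal/mol. In the harmonic treatment this means a barrier of 14.2 kcal/mol in free energy (harmonic, 1 atm) above the separated molecules at ωB97M-V/def2-TZVP//B3LYP-D3(BJ)/def2-SVP in the gas phase. Treating the low modes differently and changing the standard state leads to a barrier of 13.2 kcal/mol in free energy (low modes after Grimme, 1 M) above the separated molecules at ωB97M-V/def2-TZVP//B3LYP-D3(BJ)/def2-SVP in the gas phase.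

The second choice is the starting point of the count. The two partners can form a complex on the way to the saddle point, and from there one finds a barrier of 6.2 kcal/mol in electronic energy above the complex of the two partners at ωB97M-V/def2-TZVP//B3LYP-D3(BJ)/def2-SVP in the gas phase. In free energy the same starting point yields a barrier of 7.8 kcal/mol in free energy (low modes after Grimme, 1 M) above the complex of the two partners at ωB97M-V/def2-TZVP//B3LYP-D3(BJ)/def2-SVP in the gas phase. As for the distance between the two zeros, counted from the complex of the two partners the barrier in electronic energy at B3LYP-D3(BJ)/def2-SVP in the gas phase is 5.7 kcal/mol higher than counted from the separated molecules. One caution: in a basis of this size each partner borrows the other's basis functions once the two are close, which lowers the complex and the transition state by a few kcal/mol against the separated molecules (basis-set superposition).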